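Look at the step on the board today: `C/[C:7](N)=[CH:8]\[CH:2](O)[OH:3]>>C[C:7](N)([OH:3])/[CH:8]=[CH:2]/O`. The forecaster thought first of a hydroxyl group migrating across an allylic framework. What can you read off the drawing yourself? In the reactant O3 sits on C2, which carries a second hydroxyl group, and in the product O3 sits on C7, which carries an amino group and a methyl group. The C2-O3 bond breaks and the C7-O3 bond forms. In the same step the C7-C8 double bond drops to a single bond and C2-C8 rises to a double bond. The reacting atoms C2, C8, C7 and O3 form a ring of four atoms at the transition state.

How high should that climb be? The forecaster reasoned that a thermal shift through so tight a ring would usually be costly. The forecaster argued that the substituents would make the arrangement more polar and therefore cheaper. It reasoned that the amino group on C7 would push electron density into the C7-C8 bond and leave C7 with partial positive character. The second hydroxyl on C2 should support the positive charge developing there as O3 departs. The forecaster pictured the migrating hydroxyl almost as a hydroxide bridging a stabilised allyl cation. Such a push-pull arrangement should lie well below an unsubstituted hydrocarbon shift, but it should stay far above ordinary proton transfers. The forecaster inferred a single value for the barrier from that balance.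

And the geometry? A bridging hydroxyl should sit roughly symmetrically, with both carbon-oxygen contacts stretched beyond a normal single bond. The forecaster judged that the forming C7-O3 contact would be slightly longer than the breaking C2-O3 contact because the new bond would form at the more substituted, nitrogen-bearing C7. The forecaster expected a central transition state as well.

That is the reasoning; now you can turn to the calculation. Where do the energies stand? The level is ωB97M-V/def2-TZVP//B3LYP-D3(BJ)/def2-SVP in the gas phase and the energies are given in electronic energy, unless something else is named; a barrier is counted from the minimum at the reactant end of the path. Start with the two ends of the path, where the calculation arrives at a reaction energy in electronic energy between the minima at the two ends of the path at ωB97M-V/def2-TZVP//B3LYP-D3(BJ)/def2-SVP in the gas phase that comes to 2.1 kcal/mol. And how high is the climb between them? In the calculation, the barrier in electronic energy above the minimum at the reactant end of the path in the gas phase, always with the saddle point and the minima on both sides as optimised at B3LYP-D3(BJ)/def2-SVP, comes to 55.0 kcal/mol at B3LYP-D3(BJ)/def2-SVP, 58.8 kcal/mol at M06-2X/def2-TZVP and 54.5 kcal/mol at ωB97M-V/def2-TZVP. The blind forecast of 33.0 kcal/mol for the barrier in electronic energy above the minimum at the reactant end of the path at ωB97M-V/def2-TZVP//B3LYP-D3(BJ)/def2-SVP in the gas phase lies 21.5 kcal/mol under the calculated value.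

Now the geometry, beginning with the bond that breaks. The path opens with C2-O3 measuring 1.41 Å at the reactant end of the path. The optimised geometry then has C2-O3 measuring 2.14 Å at the transition state. The forecast of 1.95 Å for C2-O3 is 0.19 Å shorter than the calculated value.

What about the bond that forms? The path closes with C7-O3 measuring 1.43 Å at the product end of the path. The stretched contact appears as C7-O3 measuring 2.18 Å at the transition state. The forecast of 2.05 Å for C7-O3 is 0.13 Å shorter than the calculated value and counts as a hit. Side by side, C7-O3 at the transition state, 2.18 Å, is longer than C2-O3, 2.14 Å.

How far has each bond come? By bond order is meant the Wiberg bond order in the IAO basis, by charge the IAO charge, at B3LYP-D3(BJ)/def2-SVP. For the two carbon-oxygen bonds you find C7-O3 with a bond order of 0.27 at the transition state and C2-O3 with a bond order of 0.30. The carbon-carbon pair comes with C7-C8 with a bond order of 1.28 and C2-C8 with a bond order of 1.41. Expressed as progress, C7-O3 has made 29% of its change in bond order, and C2-O3 has made 69% of its change in bond order. At the transition state, C2-O3 is further along than C7-O3. And the sequence? Along the path C2-O3 changes before C7-O3, and the path runs in one stage. On average the two forming and breaking bonds stand at 49% of their change in bond order at the transition state. The blind forecast that the transition state would be central holds: the saddle point is central.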